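`C[C@:2]1(c2ccccc2Cl)[CH2:1][C:7](=O)[O:6]1`

Start with C2: it carries a methyl group, a phenyl ring with a chlorine at the ortho position, the ring oxygen O6 and the methylene carbon C1, so it bears no hydrogen. Next to it, C1 is a plain methylene with two hydrogens, and its other neighbour is the carbonyl carbon C7. C7 carries the carbonyl oxygen and is tied back through O6 to C2, which closes a four-membered ring and makes the starting material a lactone. The reaction as drawn is `C[C@:2]1(c2ccccc2Cl)[CH2:1][C:7](=O)[O:6]1>>C[C:2](c1ccccc1Cl)=[CH2:1].O=[C:7]=[O:6]`. Read as a synthetic chemist reads a scheme, the ring comes apart into two molecules. C1-C7 breaks and C2-O6 breaks, and those two bonds lie opposite each other in the ring, sharing no atom. The other two ring bonds stay and gain. C1-C2 rises to a double bond, which gives an alkene with the methyl group and the chlorinated aryl ring on C2 and a terminal methylene at C1. O6-C7 rises to a double bond as well, so C7 departs with both of its oxygens as carbon dioxide. All four ring bonds therefore take part, and nothing outside the ring changes as drawn: the methyl group, the aryl ring and its chlorine stay as they are, and no hydrogen moves. Every atom of the lactone ends up in one of the two products, and no reagent comes in from outside. How high is the saddle point on the way from the lactone to those two products?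

Each number in a solvent rests on single points at the gas-phase geometries, in electronic energy at B3LYP-D3(BJ)/def2-SVP, and is set against the gas phase; the barrier is counted from the minimum at the reactant end of the path; up to 0.5 kcal/mol counts as about the same. For this lactone, the calculation arrives at a barrier of 35.5 kcal/mol in the gas phase. Acetonitrile lowers the barrier by 3.5 kcal/mol in the conductor-like model and lowers it by 3.0 kcal/mol in SMD. Toluene lowers the barrier by 1.8 kcal/mol in the conductor-like model and lowers it by 1.4 kcal/mol in SMD. Of the two solvents in the conductor-like model, acetonitrile gives the lower barrier, by 1.7 kcal/mol. Charges are IAO charges. The labelled atoms as drawn are the methylene carbon C1, the ring carbon C2 bearing the methyl group and the aryl ring, the ring oxygen O6 and the carbonyl carbon C7; at them C1-C7 and C2-O6 break, while C1-C2 and O6-C7 rise to double bonds. The labelled atoms bear 0.28 e more charge, whatever its sign, at the transition state than at the reactant end of the path. In every 100 steps computed alike whose labelled atoms bear over 0.10 e more charge, signs aside, at the transition state, acetonitrile in the conductor-like model lowers the barrier in 64, raises it in 16 and leaves it about the same in 20: this step belongs to the 64 with the lower barrier; in SMD acetonitrile lowers this step's barrier.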